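`CC(=O)c1cccc([C:1]#[N+:7][S-:2])c1.Cl[C:6]#[CH:3]`

Two bonds have to be made in this reaction: C1-C3 forms and S2-C6 forms. C1 is the carbon that carries the benzene ring and is triply bonded to N7; S2 is the sulfur on N7; C3 and C6 are the two carbons of the alkyne, C3 bearing hydrogen and C6 bearing chlorine. As drawn, no bond breaks. C1-N7 and C3-C6, both triple in the reactants, remain as bonds and become part of the new ring. The acetyl member shows the whole change: `CC(=O)c1cccc([C:1]#[N+:7][S-:2])c1.Cl[C:6]#[CH:3]>>CC(=O)c1cccc(-[c:1]2[n:7][s:2][c:6](Cl)[cH:3]2)c1`. Here `CC(=O)c1cccc(C#[N+][S-])c1` meets the alkyne `C#CCl`. The product carries a ring of five atoms, with sulfur and nitrogen side by side and chlorine on the carbon next to sulfur, and that ring is joined directly to the benzene ring.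

All seven members share these reacting atoms and this alkyne. What differs is one group on the benzene ring. It stands meta to the ring carbon bonded to C1, attached to none of the labelled atoms. The members fall into three sets by the atom that links this group to the ring. The acetyl and methoxycarbonyl members link through a carbonyl carbon. The ethyl and methoxymethyl members link through a saturated carbon. The acetoxy, methoxycarbonyloxy and ethoxy members link through oxygen, and that oxygen bears a carbonyl group in the acetoxy and methoxycarbonyloxy members and an ethyl chain in the ethoxy member. How high is the barrier in each member, and does the linking atom sort the barriers at all?

For all that comes next, energies are given in electronic energy at ωB97M-V/def2-TZVP//B3LYP-D3(BJ)/def2-SVP in the gas phase, unless something else is named, and a barrier is counted from the separated molecules. Taking a carbonyl-carbon link beside a saturated-carbon link, the barrier in electronic energy above the separated molecules at ωB97M-V/def2-TZVP//B3LYP-D3(BJ)/def2-SVP in the gas phase for the acetyl member, 12.3 kcal/mol, and that for the ethyl member, 12.3 kcal/mol, are about the same. For an oxygen link set beside a carbonyl-carbon link, the barrier in electronic energy above the separated molecules at ωB97M-V/def2-TZVP//B3LYP-D3(BJ)/def2-SVP in the gas phase for the acetoxy member, 11.4 kcal/mol, and that for the methoxycarbonyl member, 12.1 kcal/mol, are about the same. The second member with a saturated-carbon link brings in a barrier for the methoxymethyl member of 12.3 kcal/mol in electronic energy above the separated molecules at ωB97M-V/def2-TZVP//B3LYP-D3(BJ)/def2-SVP in the gas phase. Between the two remaining members, both linked through oxygen, the barrier in electronic energy above the separated molecules at ωB97M-V/def2-TZVP//B3LYP-D3(BJ)/def2-SVP in the gas phase for the ethoxy member, 13.4 kcal/mol, is higher than that for the methoxycarbonyloxy member, 11.2 kcal/mol. Over the whole set the calculation finds a range of 2.2 kcal/mol between the lowest and the highest value of the barrier in electronic energy above the separated molecules at ωB97M-V/def2-TZVP//B3LYP-D3(BJ)/def2-SVP in the gas phase in the series.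

Which other quantity changes from member to member along with the barrier? Take the reaction energy to begin with. The two members with a carbonyl-carbon link come with a reaction energy for the acetyl member of -91.8 kcal/mol in electronic energy between the separate, relaxed molecules of the two sides at ωB97M-V/def2-TZVP//B3LYP-D3(BJ)/def2-SVP in the gas phase and a reaction energy for the methoxycarbonyl member of -91.7 kcal/mol in electronic energy between the separate, relaxed molecules of the two sides at ωB97M-V/def2-TZVP//B3LYP-D3(BJ)/def2-SVP in the gas phase. The two members with a saturated-carbon link come with a reaction energy for the ethyl member of -90.1 kcal/mol in electronic energy between the separate, relaxed molecules of the two sides at ωB97M-V/def2-TZVP//B3LYP-D3(BJ)/def2-SVP in the gas phase and a reaction energy for the methoxymethyl member of -90.6 kcal/mol in electronic energy between the separate, relaxed molecules of the two sides at ωB97M-V/def2-TZVP//B3LYP-D3(BJ)/def2-SVP in the gas phase. The three members linked through oxygen come with a reaction energy for the acetoxy member of -90.5 kcal/mol in electronic energy between the separate, relaxed molecules of the two sides at ωB97M-V/def2-TZVP//B3LYP-D3(BJ)/def2-SVP in the gas phase, a reaction energy for the methoxycarbonyloxy member of -91.2 kcal/mol in electronic energy between the separate, relaxed molecules of the two sides at ωB97M-V/def2-TZVP//B3LYP-D3(BJ)/def2-SVP in the gas phase and a reaction energy for the ethoxy member of -90.0 kcal/mol in electronic energy between the separate, relaxed molecules of the two sides at ωB97M-V/def2-TZVP//B3LYP-D3(BJ)/def2-SVP in the gas phase.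

The saddle point itself is the next place to look. By bond order is meant the Wiberg bond order in the IAO basis, at B3LYP-D3(BJ)/def2-SVP. In the calculation, the transition state is early in all seven members. What distance separates sulfur from the alkyne carbon there? The optimised structures with a carbonyl-carbon link have S2-C6 measuring 2.79 Å at the transition state of the acetyl member and S2-C6 measuring 2.78 Å at the transition state of the methoxycarbonyl member. Those with a saturated-carbon link have S2-C6 measuring 2.75 Å at the transition state of the ethyl member and S2-C6 measuring 2.76 Å at the transition state of the methoxymethyl member. Those of the oxygen-linked members have S2-C6 measuring 2.77 Å at the transition state of the acetoxy member, S2-C6 measuring 2.77 Å at the transition state of the methoxycarbonyloxy member and S2-C6 measuring 2.76 Å at the transition state of the ethoxy member.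

Which of the two new bonds has come further in the two members compared last among the barriers? C1-C3 and S2-C6 are about equally far along at the transition state of the ethoxy member, and at the transition state of the methoxycarbonyloxy member, C1-C3 and S2-C6 are about equally far along. The two forming bonds have made 18% of their change in bond order on average at the transition state of the ethoxy member, and the two forming bonds have made 18% of their change in bond order on average at the transition state of the methoxycarbonyloxy member. How evenly do the two bonds change across all seven? The two members with a carbonyl-carbon link have a synchronicity of 0.97 at the transition state of the acetyl member and a synchronicity of 0.97 at the transition state of the methoxycarbonyl member. The two members with a saturated-carbon link have a synchronicity of 1.00 at the transition state of the ethyl member and a synchronicity of 1.00 at the transition state of the methoxymethyl member. The three oxygen-linked members have a synchronicity of 0.98 at the transition state of the acetoxy member, a synchronicity of 0.98 at the transition state of the methoxycarbonyloxy member and a synchronicity of 0.97 at the transition state of the ethoxy member.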